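Begin with what is drawn: `C1CC[CH:2]=[N+:6]([O-:8])C1.FC(F)(F)[C:4]#[N:9]>>FC(F)(F)[C:4]1=[N:9][C@H:2]2CCCC[N:6]2[O:8]1`. C2 carries one hydrogen, stands in a six-membered ring and is doubly bonded to N6. N6 bears O8, which has a negative formal charge, while N6 has a positive one. C4 carries the trifluoromethyl group and is triply bonded to N9. The step drawn here, read from left to right, is a 1,3-dipolar cycloaddition of a nitrone to a nitrile. Partner A is `[O-:8][N+:6]1=[CH:2]CCCC1`, which bears C2, N6 and O8, and partner B is `[N:9]#[C:4]C(F)(F)F`, which bears C4 and N9.

What must change? C2-N9 and O8-C4 form, and a five-membered ring closes onto the six-membered one. C2-N6 drops to a single bond. N9-C4 ends as a double bond. None of this says whether the two new bonds arise in one passage, how far each has come at the top, or which partner supplies electrons, so each of these has to be asked in turn.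

Is there a single passage? The path has a single stage, and the saddle point has a single imaginary frequency of 355i cm-1. There the reacting atoms form a ring of five atoms.

How long are the new bonds at that point? The transition state has lengths of 2.18 Å for C2-N9 and 1.71 Å for O8-C4 at the transition state. For comparison, the path ends with a C2-N9 distance of 1.47 Å at the product end of the path and an O8-C4 distance of 1.34 Å.

Distances alone leave the extent of bonding open. Charges are IAO charges and bond orders are Wiberg bond orders in the IAO basis, at B3LYP-D3(BJ)/def2-SVP. In these terms, C2-N9 has made 32% of its change in bond order at the transition state, and O8-C4 has made 48% of its change in bond order. Of the bonds present in the reactants, the transition state has C2-N6 with a bond order of 1.42 and N9-C4 with a bond order of 2.36. Where does that place the saddle point between the two ends? The transition state is early.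

Which partner gives electrons? Partner A has given up 0.24 e of charge at the transition state, and partner B has taken up 0.24 e of charge at the transition state. For N9, the path runs from -0.21 e on N9 at the reactant end of the path to -0.36 e on N9 at the transition state. Which pair of frontier orbitals lies closer in energy? The gap from the HOMO of partner A to the LUMO of partner B at B3LYP-D3(BJ)/def2-SVP, 4.7 eV, is smaller than the gap from the HOMO of partner B to the LUMO of partner A at B3LYP-D3(BJ)/def2-SVP, 10.3 eV.

How high is the climb, and how much does the answer move with the method? Unless something else is named, an energy here is an enthalpy at ωB97M-V/def2-TZVP on geometries from B3LYP-D3(BJ)/def2-SVP in the gas phase, and a barrier is counted from the separated molecules. In the calculation, keeping the structures of the saddle point and of the minima on both sides as B3LYP-D3(BJ)/def2-SVP gave them, the barrier in enthalpy above the separated molecules in the gas phase is 6.5 kcal/mol at B3LYP/6-31G(d), 5.2 kcal/mol at B3LYP-D3(BJ)/def2-TZVP, 4.5 kcal/mol at ωB97X-D/6-311+G(d,p) and 2.8 kcal/mol at ωB97M-V/def2-TZVP.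

Where does the step end? The calculation arrives at a reaction energy in enthalpy between the separate, relaxed molecules of the two sides at ωB97M-V/def2-TZVP//B3LYP-D3(BJ)/def2-SVP in the gas phase that comes to -33.0 kcal/mol.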